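Start with the reaction as drawn, and read off the groups that sit on its reacting atoms: `COC(=O)[N-:4]/[N+:6](C)=[N:7]/C.C1CC1[C:5]#[CH:2]>>COC(=O)[N:4]1[N:6](C)[N:7](C)[C:5](C2CC2)=[CH:2]1`. The step drawn here, read from left to right, is a 1,3-dipolar cycloaddition of an azimine to an alkyne.

What sits on the azimine? You have a chain of three nitrogens: N4, N6 and N7. N4 carries a methoxycarbonyl group, a carbonyl carbon with a methoxy group on it, and N4 also bears the formal negative charge. N6, in the middle of the chain, carries a methyl group and bears the formal positive charge. N7 carries a methyl group of its own and is joined to N6 by a double bond.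

And the alkyne? It is a terminal one. C2 carries a single hydrogen, C5 carries a cyclopropyl group, a ring of three carbons, and a triple bond joins the two.

Which bonds change? Look at the two ends of the nitrogen chain. N7-C5 forms, joining the methyl-bearing end to the carbon with the cyclopropyl group. N4-C2 forms, joining the end with the methoxycarbonyl group to the carbon with the hydrogen. N7-N6 drops to a single bond, and C5-C2 is drawn as a double bond on the right-hand side. At the saddle point the reacting atoms form a ring of five atoms.

What do you have in the product, `COC(=O)[N:4]1[CH:2]=[C:5](C2CC2)[N:7](C)[N:6]1C`? A five-membered ring of three nitrogens in a row and two carbons, with no formal charges. N4 keeps its methoxycarbonyl group, N6 and N7 their methyl groups, C5 its cyclopropyl group and C2 its hydrogen.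

Counted from the separated molecules: electronic energies, gas phase, geometries from B3LYP-D3(BJ)/def2-SVP throughout. This step's barrier reads 13.8 kcal/mol at M06-2X/def2-TZVP and 12.9 kcal/mol at ωB97M-V/def2-TZVP, a move by -0.9 kcal/mol. Over 255 steps of the class, computed alike, that change has a median of -0.9 kcal/mol; its middle eight tenths run from -1.7 kcal/mol to -0.2 kcal/mol: this step lies inside that span. In eight of ten or more of these steps the class's median, added to the barrier at M06-2X/def2-TZVP, gave the barrier at ωB97M-V/def2-TZVP to within 0.8 kcal/mol: on a next step of the class computed alike allow for that much. Held against this step: the sum, 12.9 kcal/mol, lies 0.0 kcal/mol from the barrier at ωB97M-V/def2-TZVP, 12.9 kcal/mol: inside the allowance.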